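`C[C:2](c1cccc([N+](=O)[O-])c1)=[CH2:4].C[C:10](=[O:5])[O:1][OH:3]`

The alkene has two different ends. C2 carries a methyl group and a benzene ring with a nitro group on it, and C4 is a bare methylene end with its two hydrogens. The other molecule is a peracid: a methyl group sits on the carbonyl carbon C10, which holds O5 as its carbonyl oxygen and O1 as its single-bonded oxygen, and O1 is joined to O3, which bears H3. The whole change as drawn is `C[C:2](c1cccc([N+](=O)[O-])c1)=[CH2:4].C[C:10](=[O:5])[O:1][OH:3]>>C[C@:2]1(c2cccc([N+](=O)[O-])c2)[CH2:4][O:3]1.C[C:10]([OH:5])=[O:1]`. As drawn, from left to right, this step is an epoxidation of an alkene by a peracid (the Prilezhaev reaction).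

Set the two sides against each other. O3 ends up on both alkene carbons: C4-O3 and C2-O3 are new bonds, and the ring closes. H3 ends up on O5, where H3-O5 is a new bond. O3-O1 breaks and O3-H3 breaks. C4-C2 drops to a single bond, O1-C10 rises to a double bond, and C10-O5 drops to a single bond. Three bonds form and two break. The epoxide as drawn has a three-membered ring. In that epoxide C2 bears four different groups. The drawing leaves open how these changes share out the path and how high the energy stands along it.

For what comes next, the bond orders are of Wiberg's kind, in the IAO basis. Unless something else is named, an energy here is an electronic energy at B3LYP-D3(BJ)/def2-SVP in the gas phase, and a barrier is counted from the complex of the two partners.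

Now look at O3, with its distances to C4, C2, O1 and H3. 24% into the stretch of the path in which the bonds change, the electronic energy at B3LYP-D3(BJ)/def2-SVP in the gas phase stands at 21.3 kcal/mol above the complex of the two partners; C4-O3 is 2.01 Å long (bond order 0.30), C2-O3 is 2.35 Å long (0.15), H3-O5 is 1.64 Å long (0.14), O3-H3 is 1.00 Å long (0.72), O3-O1 is 1.76 Å long (0.61).

Where does the transition state lie? The transition state lies at 30% of the stretch of the path in which the bonds change.

How high does the energy stand there? The climb comes out as a 21.9 kcal/mol barrier in electronic energy above the complex of the two partners at B3LYP-D3(BJ)/def2-SVP in the gas phase. Beside it stands a 31.3 kcal/mol barrier in electronic energy above the complex of the two partners at ωB97M-V/def2-TZVP//B3LYP-D3(BJ)/def2-SVP in the gas phase.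

How far have the changing bonds come at that saddle point? The several forming and breaking bonds have made 27% of their change in bond order at the transition state, on average: by that measure (under 40% early, over 60% late) it is early; where it lies on the way, in per cent of the stretch, is another measure.

How do the two new bonds to O3 compare there? At the transition state, C4-O3 is further along than C2-O3.

And O3-O1 beside C4-O3? O3-O1 and C4-O3 are about equally far along at the transition state.

Do the bonds change together or one after the other? Along the path C4-O3 changes before C2-O3, and along the path H3-O5 and O3-H3 change together. In figures, C4-O3 is half changed at 34% of the stretch of the path in which the bonds change, and C2-O3 is half changed at 69% of that stretch. The path runs in one stage.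

The next bonds to look at are O3-O1 and O3-H3. 52% into the stretch of the path in which the bonds change, the electronic energy at B3LYP-D3(BJ)/def2-SVP in the gas phase stands at 12.9 kcal/mol above the complex of the two partners; C4-O3 is 1.61 Å long (bond order 0.77), C2-O3 is 2.11 Å long (0.32), H3-O5 is 1.57 Å long (0.20), O3-H3 is 1.04 Å long (0.66), O3-O1 is 2.07 Å long (0.20). At 52% of that stretch the path is not yet at its end: the energy there lies 64.7 kcal/mol above the minimum at the product end of the path. The step as a whole has a -51.8 kcal/mol reaction energy in electronic energy between the minima at the two ends of the path at B3LYP-D3(BJ)/def2-SVP in the gas phase.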